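What does this step cost you, in energy? Begin with the reaction as drawn: `O=C1[C@H](C)[C@@H]2[C@H]([C@]([C@@](CC)(C=C2C)/C=C/c2ccccc2)(CC)[C:1](=O)[O-:6])[C@H]1C.[Br:7][CH2:5]c1ccc(F)cc1>>c1ccccc1/C=C/[C@@]1(CC)[C@]([C@@H]2[C@H](C(=O)[C@H](C)[C@H]2C(C)=C1)C)([C:1](=O)[O:6][CH2:5]c1ccc(cc1)F)CC.[Br-:7]`

In kind, the step is an SN2 attack on an alkyl halide by a carboxylate.

Now read the structures with me. Which bonds have to change? O6-C5 forms and C5-Br7 breaks, so one bond is made and one is lost. What sits on the reacting atoms? C5 is a methylene carbon, joined to Br7 and to a benzene ring with fluorine opposite it. O6 carries the drawn negative charge and is joined to C1, the carboxylate carbon. The substrate is a six-membered ring fused to a five-membered ring, and the five-membered ring holds a ketone group. C1 stands on a ring carbon that also bears an ethyl group. The neighbouring ring carbon bears a second ethyl group and an alkene arm carrying a phenyl ring.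

So what does the saddle point look like? The calculation finds O6-C5 measuring 2.06 Å and C5-Br7 at 2.47 Å in the transition state. Set beside these the pictures on either side, with C5-Br7 measuring 1.99 Å at the path's reactant end and an O6-C5 distance of 1.44 Å in the path's last minimum.

How far has each bond changed? A note on the numbers comes in here: charges and Wiberg bond orders come from GFN2-xTB. You find O6-C5 with a bond order of 0.30 at the transition state and C5-Br7 with a bond order of 0.49. And what about the other carbon-oxygen link at O6? The saddle point gives C1-O6 with a bond order of 1.40.

Which partner gives electrons? Here, the substrate has given up charge at the saddle point, and the fluorobenzyl bromide has taken up charge at the saddle point.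

Back to our opening question, and a note on the energy: gas-phase electronic energy is meant, counted from the partners' complex, unless said otherwise. Both geometries and energies are those of the neural network potential OrbMol v2. What, then, is the cost of this step? You are looking at a barrier that comes to 13.9 kcal/mol. The path was followed from one initial conformer. The potential was trained to match ωB97M-V/def2-TZVPD.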